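In `C/[N+:6]([O-:4])=[N:7]/C(C)(C)C` the tert-butyl group sits on N7 and the methyl group on N6, which carries the formal positive charge; O4, bonded to N6, carries the formal negative charge. In `[CH:5]#[C:3]C(F)(F)F` the trifluoromethyl group sits on C3, and C5 bears a hydrogen. Two bonds must form, N7-C3 and O4-C5, and they join the two molecules into `C[N:6]1[O:4][CH:5]=[C:3](C(F)(F)F)[N:7]1C(C)(C)C`, a five-membered ring of N7, N6, O4, C5 and C3. N7-N6 drops to a single bond, and C3-C5, a triple bond as drawn, is a double bond in the product. There the trifluoromethyl group and the tert-butyl group stand on neighbouring ring atoms, and the hydrogen on C5 stands next to O4.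

At the saddle point the reacting atoms form a ring of five atoms. This structure and the minima on both sides were optimised at B3LYP-D3(BJ)/def2-SVP; every other level named here is a single point on those geometries. How high is the barrier at the geometry's own level, what does each other level give for this same saddle point, and how far does each number lie from the first? Barriers are counted from the separated molecules; unless something else is named they are given in electronic energy, in the gas phase, at B3LYP-D3(BJ)/def2-SVP. For the step from the two molecules to the ring, keeping the structures of the saddle point and of the minima on both sides as B3LYP-D3(BJ)/def2-SVP gave them, the barrier in electronic energy above the separated molecules in the gas phase is 18.4 kcal/mol at B3LYP-D3(BJ)/def2-SVP, 26.2 kcal/mol at B3LYP/6-31G(d), 27.1 kcal/mol at B3LYP/def2-SVP, 24.7 kcal/mol at B3LYP-D3(BJ)/def2-TZVP and 27.5 kcal/mol at ωB97X-D/def2-TZVP.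

Now the energy of the whole change. The calculation assigns the step a reaction energy of -41.7 kcal/mol in electronic energy between the separate, relaxed molecules of the two sides at B3LYP-D3(BJ)/def2-SVP in the gas phase. The first of the single points gives it a reaction energy of -34.0 kcal/mol in electronic energy between the separate, relaxed molecules of the two sides at B3LYP/6-31G(d)//B3LYP-D3(BJ)/def2-SVP in the gas phase. The second gives it a reaction energy of -33.1 kcal/mol in electronic energy between the separate, relaxed molecules of the two sides at B3LYP/def2-SVP//B3LYP-D3(BJ)/def2-SVP in the gas phase. Then comes a reaction energy of -32.7 kcal/mol in electronic energy between the separate, relaxed molecules of the two sides at B3LYP-D3(BJ)/def2-TZVP//B3LYP-D3(BJ)/def2-SVP in the gas phase, and the fourth single point closes the series with a reaction energy of -37.7 kcal/mol in electronic energy between the separate, relaxed molecules of the two sides at ωB97X-D/def2-TZVP//B3LYP-D3(BJ)/def2-SVP in the gas phase.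

That leaves the shifts of the barrier against the geometry's own level, taken in the same sequence. For the first single point, going from B3LYP-D3(BJ)/def2-SVP to B3LYP/6-31G(d)//B3LYP-D3(BJ)/def2-SVP, in electronic energy in the gas phase, raises the barrier, counted from the separated molecules, by 7.8 kcal/mol. For the second, going from B3LYP-D3(BJ)/def2-SVP to B3LYP/def2-SVP//B3LYP-D3(BJ)/def2-SVP, in electronic energy in the gas phase, raises the barrier, counted from the separated molecules, by 8.7 kcal/mol. For the third, going from B3LYP-D3(BJ)/def2-SVP to B3LYP-D3(BJ)/def2-TZVP//B3LYP-D3(BJ)/def2-SVP, in electronic energy in the gas phase, raises the barrier, counted from the separated molecules, by 6.3 kcal/mol. And for the fourth, going from B3LYP-D3(BJ)/def2-SVP to ωB97X-D/def2-TZVP//B3LYP-D3(BJ)/def2-SVP, in electronic energy in the gas phase, raises the barrier, counted from the separated molecules, by 9.1 kcal/mol.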